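Step to keep straight: `C=CCO[C@]1([C:4](c2onc(-c3ccccc3)n2)=[CH2:9])C(=O)N(c2c(cccc12)Br)CC.C1[CH:5]CCCC1>>O(CC=C)[C@@]1([C:4](c2nc(-c3ccccc3)no2)[CH2:9][CH:5]2CCCCC2)c2c(c(ccc2)Br)N(C1=O)CC`. Reading the drawing: C9 is a terminal methylene carbon, doubly bonded to C4 and carrying only its two hydrogens besides. C4 holds two substituents: an oxadiazole ring with a phenyl group on it, and the quaternary ring carbon of the oxindole, which also bears the allyloxy group. C5 is the radical carbon of the cyclohexyl ring, with one hydrogen and two ring neighbours. The drawing shows an attack of a carbon radical on the unsubstituted end of a vinyl arene. One bond forms, C9-C5, and nothing breaks. C4-C9 becomes a single bond, and the product is drawn with the radical on C4, which stays bonded to the oxadiazole ring.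

Open questions for later me: how close are C9 and C5 in the transition structure? How much has C4-C9 stretched there? How high does the barrier lie, and where does the step finish?

Geometry comes first. The transition state has a C9-C5 separation of 2.36 Å in the transition state, and beside it a C4-C9 distance of 1.35 Å at the saddle. For comparison, the alkene bond shows C4-C9 at 1.33 Å at the path's reactant end, against a C4-C9 distance of 1.49 Å at the product end. The other bond shows C9-C5 measuring 1.55 Å at the product end.

Now the energies, and here is the setting: gas-phase free energy (298 K and 1 atm, low modes after Grimme), with barriers counted from the complex of the two partners. Both energies and geometries were computed with a neural network potential, OrbMol v2. For the climb, the computation returns a barrier of 3.6 kcal/mol. The step finishes with a -25.2 kcal/mol reaction energy, from one end of the path to the other. One conformer and arrangement of the partners was followed, and a lower one may exist. The potential mimics ωB97M-V/def2-TZVPD.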